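A student asks: this ketone has a methoxy group and a chlorinated benzene ring on a small ring, so what happens when that ring opens, and how high is the climb?

Start with the ketone as drawn, `CO[C@H:6]1[C:5](=O)[CH:9]=[C:2]1c1ccccc1Cl`. It has a four-membered carbon ring. C6 carries the methoxy group and one hydrogen. Its neighbour C5 is the carbonyl carbon. Its other neighbour, C2, carries the benzene ring, which has a chlorine next to the point of attachment. C2 is doubly bonded to C9, and C9 carries one hydrogen and is joined to C5, which completes the ring.

Now put both sides next to each other: `CO[C@H:6]1[C:5](=O)[CH:9]=[C:2]1c1ccccc1Cl>>CO/[CH:6]=[C:2](/c1ccccc1Cl)[CH:9]=[C:5]=O`. On the right the ring is gone. C6 keeps the methoxy group, C2 keeps the chlorinated benzene ring, C9 keeps its hydrogen and C5 keeps its oxygen. The atoms now run as an open chain from C6 through C2 and C9 to C5. Reading the two drawings against each other, C5-C6 breaks. C2-C6 rises to a double bond, C5-C9 rises to a double bond, and C9-C2 drops to a single bond.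

The step drawn here, read from left to right, is an electrocyclic ring opening of a cyclobutenone to a vinylketene.

For the numbers to come, unless something else is named, an energy here is an electronic energy at B3LYP-D3(BJ)/def2-SVP in the gas phase and a barrier is counted from the minimum at the reactant end of the path. Also, by bond order is meant the Wiberg bond order in the IAO basis. The path runs in one stage.

Look at C5-C6, the bond that breaks. 26% into the stretch of the path in which the bonds change, the electronic energy at B3LYP-D3(BJ)/def2-SVP in the gas phase stands at 24.5 kcal/mol above the minimum at the reactant end of the path; C5-C6 is 1.89 Å long (bond order 0.67).

Where on the path has C5-C6 made half of its change? C5-C6 has made half of its change by 45% of the stretch of the path in which the bonds change.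

Where does the transition state lie? The transition state is reached at 50% of that stretch.

How high does it stand? The calculation finds a barrier of 31.4 kcal/mol at B3LYP-D3(BJ)/def2-SVP in the gas phase, in electronic energy, above the minimum at the reactant end of the path. Beside it stands a barrier of 36.0 kcal/mol at ωB97M-V/def2-TZVP//B3LYP-D3(BJ)/def2-SVP in the gas phase, in electronic energy, above the minimum at the reactant end of the path.

How far has the bond change come at the transition state? Judged by how far the bond change has come at the transition state, 57% (under 40% early, over 60% late), the transition state is central; the per cent of the stretch says where it lies on the way, which is another measure.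

Now look at C5-C6 once again. 100% into the stretch of the path in which the bonds change, the electronic energy at B3LYP-D3(BJ)/def2-SVP in the gas phase stands at 16.0 kcal/mol above the minimum at the reactant end of the path; C5-C6 is 2.57 Å long (bond order 0.08). The path goes on beyond the point at 100% of that stretch: the energy there is still 15.4 kcal/mol above the minimum at the product end of the path. From ketone to open chain, the step has a reaction energy of 0.6 kcal/mol at B3LYP-D3(BJ)/def2-SVP in the gas phase, in electronic energy, between the minima at the two ends of the path.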